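The groups around the reacting atoms can be read straight off the drawing `COC(=O)[C:7]1=[CH:2][C@@H:8]2[C@@H](c3ccco3)C[C@H:6]1[O:3][C:9]2=O>>COC(=O)[C:7]1=[CH:6]C[C@H](c2ccco2)[CH:8]=[CH:2]1.O=[C:9]=[O:3]`. C7 carries the methyl ester group and is double-bonded to C2. C2 is joined to C8, a bridgehead carbon that also bears the carbonyl carbon C9 and stands next to the carbon with the furyl group. The other bridgehead, C6, bears O3 and is joined to C7 and to a methylene group. O3 and C9 complete the lactone bridge. Two bonds break, C8-C9 and C6-O3, and C9 leaves with O3 as carbon dioxide. C2-C7 drops to a single bond, while C8-C2, C7-C6 and O3-C9 rise to double bonds. The six-membered carbon ring stays, now with two double bonds.

The step drawn here, read from left to right, is a retro-Diels-Alder loss of carbon dioxide from the bicyclic adduct of a 2-pyrone and an alkene.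

From the structures, the two bonds would be expected to break in one event, through a single transition state. The forecaster reasoned that C6-O3 would lengthen first because it should be the weaker of the two bonds and its oxygen would already be pulling toward carbon dioxide. C8-C9 should lag behind and break nearer the end of the path. The forecaster pictured a transition state roughly midway because both bonds would have to stretch before the reorganisation of the six electrons would pay off. The forecaster judged the barrier from the loss of carbon dioxide from a bicyclic lactone and from the conjugation gained in the product.

Now to the calculation: energies are given in electronic energy at B3LYP-D3(BJ)/def2-SVP in the gas phase, unless something else is named, and a barrier is counted from the minimum at the reactant end of the path. Here bond orders are Wiberg bond orders in the IAO basis.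

The bonds to read along the path are C6-O3 and C8-C9: at 24% of the stretch of the path in which the bonds change the electronic energy at B3LYP-D3(BJ)/def2-SVP in the gas phase is 21.8 kcal/mol above the minimum at the reactant end of the path, with C8-C9 at 1.60 Å (bond order 0.85), C6-O3 at 1.87 Å (0.64).

Where does the transition state lie? The transition state comes at 51% of the stretch of the path in which the bonds change. The blind forecast that the transition state would be central holds: judged by how far the bond changes have come at the transition state, 55% on average (under 40% early, over 60% late), the transition state is central; the per cent of the stretch says where it lies on the way, which is another measure.

Its height appears as a barrier in electronic energy above the minimum at the reactant end of the path at ωB97M-V/def2-TZVP//B3LYP-D3(BJ)/def2-SVP in the gas phase that comes to 38.3 kcal/mol. The calculation also gives a barrier in electronic energy above the minimum at the reactant end of the path at B3LYP-D3(BJ)/def2-SVP in the gas phase that comes to 31.9 kcal/mol. The blind forecast of 30.0 kcal/mol for the barrier in electronic energy above the minimum at the reactant end of the path at B3LYP-D3(BJ)/def2-SVP in the gas phase lies 1.9 kcal/mol under the calculated value and counts as a hit.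

Do C6-O3 and C8-C9 change together or one after the other? C6-O3 is half changed at 40% of the stretch of the path in which the bonds change, and C8-C9 is half changed at 57% of that stretch. The blind forecast that C6-O3 would change before C8-C9 along the path holds: along the path C6-O3 changes before C8-C9.

The same labels, C8-C9 and C6-O3, come up again at the next point: at 74% of the stretch of the path in which the bonds change the electronic energy at B3LYP-D3(BJ)/def2-SVP in the gas phase is 24.1 kcal/mol above the minimum at the reactant end of the path, with C8-C9 at 2.11 Å (bond order 0.24), C6-O3 at 2.29 Å (0.09). The point at 74% of that stretch is not the path's end: its energy stands 33.3 kcal/mol above the minimum at the product end of the path. The step has a reaction energy of -9.2 kcal/mol in electronic energy between the minima at the two ends of the path at B3LYP-D3(BJ)/def2-SVP in the gas phase.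

How many stages does the path have? The blind forecast that the path would run in one stage holds: the path runs in one stage.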